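The forecaster could see the structures and the bonds that change. It could see no number from the calculation. I start where it started, with the drawing: `CC(=O)O/[CH:5]=[CH:1]/[C:8](C)=[CH2:6].O=C[CH:7]=[CH2:4]>>CC(=O)O[C@H:5]1[CH:1]=[C:8](C)[CH2:6][C@@H:7](C=O)[CH2:4]1`. As drawn, from left to right, this step is a Diels-Alder reaction. Partner A is `[CH2:6]=[C:8](C)/[CH:1]=[CH:5]/OC(C)=O`, which bears C1, C5, C6 and C8, and partner B is `[CH2:4]=[CH:7]C=O`, which bears C4 and C7.

I read the atoms off one by one. In partner A, the carbons run C5, C1, C8, C6 in a row. The double bonds are drawn at C1-C5 and C6-C8. The ester oxygen sits on C5. A methyl group sits on C8. In partner B, C7 is double-bonded to C4, and the formyl group sits on C7. Two bonds form: C6-C7 and C5-C4. C8-C1 rises to a double bond. C6-C8 drops to a single bond. C1-C5 drops to a single bond, and so does C7-C4. The drawn product holds a ring of six carbons.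

Now the forecaster's reasoning. The forecaster reasoned that the aldehyde group would pull density from C7-C4 and would leave C4 the electron-poor end. It reasoned that the ester oxygen would push density toward C6 and that the methyl on C8 would reinforce that end. The forecaster concluded that C6 meeting C7 and C5 meeting C4 would be a mismatched pairing. That mismatch should raise the barrier, and it should also make the two forming bonds less uneven. The forecaster expected a central transition state with both forming bonds long. It expected C5-C4 to be the shorter of the two. The forecaster reasoned that the barrier would combine an ordinary enthalpy cost, the entropy cost of bringing two molecules together and a penalty for the mismatch.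

That is the forecast. Now I turn to the calculation. I check the saddle point before anything else. The optimised structure has a single imaginary frequency of 459i cm-1, and the path has a single stage. This transition state is endo, and its reacting atoms form a ring of six atoms.

I take the new bond at C7. The transition state has C6-C7 measuring 2.42 Å at the transition state. The forecast of 2.30 Å for C6-C7 came out 0.12 Å too short, which counts as a hit.

I go to the other new bond, at C4. The same structure has C5-C4 measuring 2.09 Å. The forecast of 2.20 Å for C5-C4 came out 0.11 Å too long, which counts as a hit.

For scale, I look at the finished ring, with C6-C7 measuring 1.55 Å at the product end of the path and C5-C4 measuring 1.54 Å.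

Lengths alone stop there, so I go to the bonds themselves. Bond orders are Wiberg bond orders in the IAO basis and charges are IAO charges, at B3LYP-D3(BJ)/def2-SVP. The two new contacts show a bond order of 0.26 for C6-C7 at the transition state and a bond order of 0.44 for C5-C4. Partner A carries a bond order of 1.36 for C8-C1, a bond order of 1.50 for C6-C8 and a bond order of 1.40 for C1-C5. Partner B carries a bond order of 1.44 for C7-C4.

How far along is that? C6-C7 stands at 26% of its change in bond order, and C5-C4 stands at 43% of its change in bond order. The two forming bonds have made 35% of their change in bond order on average. At the transition state, C5-C4 is further along than C6-C7. The motion across the saddle point tells me this: C6-C7 makes up 36% of the stretching of the two forming bonds in the imaginary mode, and C5-C4 makes up 64% of the stretching of the two forming bonds in the imaginary mode. The blind forecast that the transition state would be central does not hold: the transition state is early.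

Where does the charge go? Partner A has given up 0.13 e of charge at the transition state, and partner B has taken up 0.13 e of charge at the transition state.

I have left the energies for the end. Unless something else is named, barriers are counted from the separated molecules and given in free energy (harmonic, 1 atm), in the gas phase, at ωB97M-V/def2-TZVP//B3LYP-D3(BJ)/def2-SVP. The orbitals come before the cost. The gap from the HOMO of partner B to the LUMO of partner A at B3LYP-D3(BJ)/def2-SVP, 6.2 eV, is larger than the gap from the HOMO of partner A to the LUMO of partner B at B3LYP-D3(BJ)/def2-SVP, 4.1 eV.

What does it take to bring the two partners into shape? The 20.8 kcal/mol of electronic energy to distort partner A, the 9.4 kcal/mol of electronic energy to distort partner B and the electronic interaction energy of -21.8 kcal/mol between them add up to the barrier of 8.4 kcal/mol in electronic energy above the separated molecules at B3LYP-D3(BJ)/def2-SVP in the gas phase.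

I look at the two ends of the step. The calculation has a -28.4 kcal/mol reaction energy at ωB97M-V/def2-TZVP//B3LYP-D3(BJ)/def2-SVP in the gas phase, in free energy (harmonic, 1 atm), between the separate, relaxed molecules of the two sides.

Only the climb remains. The computed answer is a 30.9 kcal/mol barrier at ωB97M-V/def2-TZVP//B3LYP-D3(BJ)/def2-SVP in the gas phase, in free energy (harmonic, 1 atm), above the separated molecules. The blind forecast of 25.0 kcal/mol for the barrier in free energy (harmonic, 1 atm) above the separated molecules at ωB97M-V/def2-TZVP//B3LYP-D3(BJ)/def2-SVP in the gas phase came out 5.9 kcal/mol too low.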